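`C[C:4]([CH3:2])=[CH:5]/[CH:8]=[N:3]/C1CC1>>C[C:4](=[CH2:2])/[CH:5]=[CH:8]\[NH:3]C1CC1`

`C[C:4]([CH3:2])=[CH:5]/[CH:8]=[N:3]/c1ccccc1F>>C[C:4](=[CH2:2])/[CH:5]=[CH:8]\[NH:3]c1ccccc1F`

Each of the two reactions drawn here, read from left to right, is a [1,5] sigmatropic shift of hydrogen from a methyl group, cis to the imine carbon and facing the lone pair of nitrogen, to the nitrogen of a 1-azadiene, giving a dienamine.

Common to both reactions is the chain of atoms C2, C4, C5, C8 and N3. Each reactant is an imine: N3 is doubly bonded to C8, C8 carries one hydrogen and is singly bonded to C5, and C5 is doubly bonded to C4. C4 bears two methyl groups, and one of them, with C2 as its carbon, carries the migrating hydrogen H2. In both reactions the bond H2-N3 forms and the bond H2-C2 breaks in the same step. Along the chain, C2-C4 rises to a double bond, C5-C8 rises to a double bond, C4-C5 drops to a single bond and C8-N3 drops to a single bond. The one group that is changed is the substituent on N3: a cyclopropyl ring in the cyclopropyl member, a 2-fluorophenyl ring in the 2-fluorophenyl member. It sits directly on N3, an atom that gains a bond, and is attached through a ring carbon in each member. The fluorine stands on the ring carbon next to the one bonded to N3. Each product is a dienamine: N3 carries the former H2, C8 and the changed group, C2 is a methylene end on C4, and C4 keeps its second methyl group.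

The barriers are given in electronic energy, all of them at B3LYP-D3(BJ)/def2-SVP; both members' barriers are counted from the reactant at its lowest located minimum; a gap is called only where it is larger than 1.0 kcal/mol; both media use one set of geometries, optimised in the gas phase. The cyclopropyl member's barrier stands at 28.6 kcal/mol and the 2-fluorophenyl member's at 26.0 kcal/mol in the gas phase, a gap of 2.6 kcal/mol with the 2-fluorophenyl member as the lower. In a conductor-like polarizable continuum model of acetonitrile, the cyclopropyl member has a barrier of 30.0 kcal/mol and the 2-fluorophenyl member one of 27.2 kcal/mol; between the two lies a gap of 2.8 kcal/mol, the 2-fluorophenyl member being the lower. The barriers move by +1.4 kcal/mol for the cyclopropyl member and by +1.2 kcal/mol for the 2-fluorophenyl member between the gas phase and the conductor-like model of acetonitrile: the gap (the 2-fluorophenyl member's barrier less the cyclopropyl member's) goes from -2.6 kcal/mol to -2.8 kcal/mol and so moves by 0.2 kcal/mol. Across 163 counted pairs of 135 reactions in this class, the median size of a barrier's move is 0.5 kcal/mol, that of a gap's move 0.4 kcal/mol; 1.0 kcal/mol or less is the move of eight gaps in ten; where the gap is called in the gas phase, in 91 pairs, the order holds in the conductor-like model of acetonitrile in 85, turns in none and is too close to call in 6; the class's count takes in this pair too. For a further pair of this class, carry the gap over from the gas phase to the conductor-like model of acetonitrile unchanged and allow 1.0 kcal/mol, which covers eight cases of ten; a single barrier moves further, though by less than twice as much: 0.5 kcal/mol in the median against 0.4 kcal/mol; none of these numbers says how accurate the continuum model is. With 0.2 kcal/mol, the move of this pair's gap lies within the allowance of 1.0 kcal/mol; the order of the two holds, with the 2-fluorophenyl member the lower in the gas phase as in the conductor-like model of acetonitrile.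

How often such an estimate holds was counted on some computed cases of the class; for further cases it may hold less often.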